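A: Start with the groups in `CC(=O)OC[C:3](=[CH2:5])[CH2:1][B-:6](F)(F)[N+:7](C)=[CH2:8]>>CC(=O)OC[C:3]([CH2:5][CH2:8][N:7](C)[B:6](F)F)=[CH2:1]`. On the left, B6 carries two fluorines and is bonded to both N7 and C1. N7 carries a methyl group and a double bond to C8, a methylene end. C1 is a methylene group joined to C3, and C3 holds a double bond to the methylene C5.

B: And the acetoxymethyl group?

A: It sits on C3, the middle atom of the allyl unit, next to both C1 and C5. It is drawn alike on both sides.

B: What has to change in the drawing?

A: C5-C8 forms and C1-B6 breaks. C3-C1 rises to a double bond, while C5-C3 and N7-C8 each drop to a single bond. The formal charges on B6 and N7 are gone on the right.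

A: The step drawn here, read from left to right, is a transfer of the allyl group from boron to the imine carbon within the adduct of an allylborane with an imine, over a ring of six, giving an aminoborane.

B: Does the path pass through an intermediate, or does one saddle point carry all of this?

A: The path has a single stage. The saddle point has a single imaginary frequency of 474i cm-1, and there the reacting atoms form a ring of six atoms, a boat.

B: How long are the two key bonds at that point?

A: The optimised structure has C5-C8 at 2.08 Å and C1-B6 at 1.90 Å at the transition state. The ends of the path supply the reference values, C1-B6 at 1.63 Å at the reactant end of the path and C5-C8 at 1.54 Å at the product end of the path.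

B: How far has each bond come in bond order?

A: Here the charges are IAO charges and the bond orders are of Wiberg's kind, in the IAO basis, at B3LYP-D3(BJ)/def2-SVP. C5-C8 has covered 48% of the way to its product bond order at the transition state, and C1-B6 has covered 39% of the way to its product bond order. On average the two forming and breaking bonds stand at 43% of their change in bond order, with a synchronicity of 0.90 at the transition state. The saddle point is central.

B: What about the allyl unit itself, and the atom under attack?

A: The allyl unit shows a bond order of 1.35 for C3-C1 at the transition state and a bond order of 1.38 for C5-C3. The calculation places a charge of -0.05 e on C8 at the reactant end of the path and a charge of -0.10 e on C8 at the transition state.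

B: How high is the barrier?

A: From here on, unless something else is named, barriers are counted from the minimum at the reactant end of the path and given in electronic energy, in the gas phase, at ωB97M-V/def2-TZVP//B3LYP-D3(BJ)/def2-SVP. The climb comes out as a 17.0 kcal/mol barrier at ωB97M-V/def2-TZVP//B3LYP-D3(BJ)/def2-SVP in the gas phase, in electronic energy, above the minimum at the reactant end of the path.

B: And where does the step end?

A: The aminoborane lies at the end of the path, with a reaction energy of -24.5 kcal/mol at ωB97M-V/def2-TZVP//B3LYP-D3(BJ)/def2-SVP in the gas phase, in electronic energy, between the minima at the two ends of the path.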